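`COC/[N:6]=[C:1](\C)[O:4][C:3](C)=O>>COC[N:6]([C:1](C)=[O:4])[C:3](C)=O`

`CC(C)(C)/[N:6]=[C:1](\C)[O:4][C:3](C)=O>>CC(C)(C)[N:6]([C:3](C)=O)[C:1](C)=[O:4]`

Read from left to right, both reactions drawn here are of one class: each is a Mumm rearrangement.

The methoxymethyl member and the tert-butyl member share one reacting framework. In each reactant, C1 carries a methyl group, is double-bonded to N6 and is single-bonded to O4. O4 in turn carries an acetyl group through its carbonyl carbon, C3. Each reactant is an open chain with no ring. In both reactions the new bond N6-C3 forms and O4-C3 breaks, so the acetyl group passes from O4 to N6. In the same step, C1-O4 rises to a double bond and C1-N6 drops to a single bond, which makes C1 a second carbonyl carbon. The one group that is changed sits directly on N6, an atom that takes on a new bond. In the methoxymethyl member, N6 bears a methylene carbon that carries a methoxy group; in the tert-butyl member, it bears a quaternary carbon with three methyl groups. Each product is an imide: N6 carries two acetyl groups, one built on C1 and one on C3, along with its methoxymethyl or tert-butyl group.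

The two barriers have one kind of zero: the reactant at its lowest located minimum; a gap is called only where it is larger than 1.0 kcal/mol; electronic energy and the level B3LYP-D3(BJ)/def2-SVP hold for every barrier here; one set of geometries, from the gas phase, serves both media. In the gas phase the barrier is 16.4 kcal/mol for the methoxymethyl member and 16.0 kcal/mol for the tert-butyl member, a gap of 0.4 kcal/mol: too close to call. The methoxymethyl member's barrier stands at 16.1 kcal/mol and the tert-butyl member's at 14.8 kcal/mol in a conductor-like polarizable continuum model of acetonitrile: the tert-butyl member has the lower one, by 1.3 kcal/mol. Set against the gas phase, the conductor-like model of acetonitrile moves the methoxymethyl member's barrier by -0.3 kcal/mol and the tert-butyl member's by -1.2 kcal/mol; taken as the tert-butyl member's barrier less the methoxymethyl member's, the gap is -0.4 kcal/mol in the gas phase and -1.3 kcal/mol in the conductor-like model of acetonitrile, a move of 0.9 kcal/mol. For the 136 pairs counted in this class, which 109 reactions make up, by size, the median move is 0.7 kcal/mol for a barrier and 0.5 kcal/mol for a gap, and eight gaps of ten move by 1.0 kcal/mol or less; among the 70 pairs with a called gap in the gas phase the order is the same in the conductor-like model of acetonitrile for 51, the other way round for none and too close to call for 19; this pair is one of those counted. Where a further pair of the class comes in, what the gap is in the gas phase serves as the estimate in the conductor-like model of acetonitrile, and 1.0 kcal/mol is what eight of ten keep within; a barrier by itself moves by 0.7 kcal/mol in the median, more than a gap (0.5 kcal/mol) but less than twice as far; none of these numbers says how accurate the continuum model is. Worked on this pair: a move of 0.9 kcal/mol, within the 1.0 kcal/mol that eight of ten keep; in the gas phase the two are too close to call; in the conductor-like model of acetonitrile the tert-butyl member has the lower barrier.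

How often such an estimate holds was counted on some computed cases of the class; for further cases it may hold less often.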